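`N#CC/[CH:5]=[CH:7]/[CH:8]=[CH:2]/COC[CH:1]=[CH2:9]`

Study note, starting from the drawing. C5 carries a cyanomethyl group, and C2 carries the methylene of an ether chain. That chain runs through oxygen and a second methylene to C1. C9 is a bare terminal alkene carbon, and C7 and C8 carry only hydrogen. In full: `N#CC/[CH:5]=[CH:7]/[CH:8]=[CH:2]/COC[CH:1]=[CH2:9]>>N#CC[C@H:5]1[CH2:9][C@H:1]2COC[C@H:2]2[CH:8]=[CH:7]1`.

The step drawn here, read from left to right, is an intramolecular Diels-Alder reaction.

Two bonds form: C2-C1 and C5-C9. C2-C8, C7-C5 and C1-C9 each drop to a single bond, and C8-C7 rises to a double bond. The product has a six-membered carbon ring fused to a five-membered ring holding the oxygen. The transition state here is the cis one.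

From the structures one would expect no electronic help from either partner. The forecaster reasoned that the alkene is a plain monosubstituted one. It reasoned that a saturated carbon insulates the cyano group from the pi system, so that group should do little beyond slight inductive withdrawal. The forecaster expected a barrier close to that of unactivated partners. It expected a small extra cost for folding the ether chain and for forcing the extended diene into the s-cis arrangement. On the reaction energy, the forecaster reasoned that trading two pi bonds for two sigma bonds should be strongly exothermic. It expected the new five-membered ring fused to a cyclohexene and the lost diene conjugation to take back part of that gain. It expected a clearly downhill reaction overall.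

Now the climb itself. Energies are given in electronic energy at ωB97M-V/def2-TZVP//B3LYP-D3(BJ)/def2-SVP in the gas phase and a barrier is counted from the reactant at its lowest located minimum, unless something else is named.

The calculation starts from a barrier of 24.8 kcal/mol at ωB97M-V/def2-TZVP//B3LYP-D3(BJ)/def2-SVP in the gas phase, in electronic energy, above the reactant at its lowest located minimum. The blind forecast of 25.0 kcal/mol for the barrier in electronic energy above the reactant at its lowest located minimum at ωB97M-V/def2-TZVP//B3LYP-D3(BJ)/def2-SVP in the gas phase turned out 0.2 kcal/mol too high, which counts as a hit.

Next kind of energy: with zero-point energy included, the step has a barrier of 25.7 kcal/mol at ωB97M-V/def2-TZVP//B3LYP-D3(BJ)/def2-SVP in the gas phase, in electronic energy with zero-point energy, above the reactant at its lowest located minimum.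

The enthalpy of activation is the enthalpy difference between saddle point and reactant: electronic energy plus zero-point energy, thermal energy and a pressure-volume term. The enthalpy column holds a barrier of 24.3 kcal/mol at ωB97M-V/def2-TZVP//B3LYP-D3(BJ)/def2-SVP in the gas phase, in enthalpy, above the reactant at its lowest located minimum.

Free energy in the harmonic treatment comes to a barrier of 28.7 kcal/mol at ωB97M-V/def2-TZVP//B3LYP-D3(BJ)/def2-SVP in the gas phase, in free energy (harmonic, 1 atm), above the reactant at its lowest located minimum. Treating the low modes after Grimme brings a barrier of 27.8 kcal/mol at ωB97M-V/def2-TZVP//B3LYP-D3(BJ)/def2-SVP in the gas phase, in free energy (low modes after Grimme, 1 atm), above the reactant at its lowest located minimum.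

For the other standard state, the harmonic route has a barrier of 28.7 kcal/mol at ωB97M-V/def2-TZVP//B3LYP-D3(BJ)/def2-SVP in the gas phase, in free energy (harmonic, 1 M), above the reactant at its lowest located minimum. The Grimme route there has a barrier of 27.8 kcal/mol at ωB97M-V/def2-TZVP//B3LYP-D3(BJ)/def2-SVP in the gas phase, in free energy (low modes after Grimme, 1 M), above the reactant at its lowest located minimum.

Last, where the step leads. The step ends with a -40.9 kcal/mol reaction energy at ωB97M-V/def2-TZVP//B3LYP-D3(BJ)/def2-SVP in the gas phase, in electronic energy, between the reactant and the product, each at its lowest located minimum. The blind forecast of -33.0 kcal/mol for the reaction energy in electronic energy between the reactant and the product, each at its lowest located minimum at ωB97M-V/def2-TZVP//B3LYP-D3(BJ)/def2-SVP in the gas phase turned out 7.9 kcal/mol too high. The path has a -43.2 kcal/mol reaction energy at ωB97M-V/def2-TZVP//B3LYP-D3(BJ)/def2-SVP in the gas phase, in electronic energy, between the minima at the two ends of the path. The geometry level has a -39.9 kcal/mol reaction energy at B3LYP-D3(BJ)/def2-SVP in the gas phase, in electronic energy, between the minima at the two ends of the path.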